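Consider the rearrangement `[H]/N=[CH:1]\[C:9](=C)[C:5](O)=[CH2:2]>>[H]/N=[CH:1]\[CH2:2][C:5](O)=[C:9]=C`. How high is the barrier, and which of the two bonds at C1, the one that forms or the one that breaks, has made the greater share of its change at the transition state? On the convention: energies are given in electronic energy at B3LYP-D3/TZVP in the gas phase, unless something else is named, and a barrier is counted from the reactant as the data set optimised it on its own. Bond orders and charges are ours, at B3LYP-D3(BJ)/def2-SVP on the geometries of the RGD1 data set; the energies are that set's own, at B3LYP-D3/TZVP; the set assigned the saddle point to this reaction with a trained classifier, and it reports no path followed from it at a DFT level.

What does the reactant look like? C1 is the carbon of the imine group, and it hangs on C9. C9 bears a methylene group by a double bond and is singly bonded to C5. C5 carries the hydroxyl group and a double bond to the methylene carbon C2.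

What has changed in the product? C1 now sits on C2, which has become a saturated methylene carbon between C1 and C5. C9 has no bond to C1 any more and is doubly bonded on both sides, to C5 and to its methylene group, so a cumulated diene has appeared. The imine group has changed its place from one side of the C9, C5, C2 unit to the other.

Which bonds does that demand? C1-C2 forms and C9-C1 breaks. C5-C9 rises to a double bond, and C5-C2 drops to a single bond.

What shape does the transition state have? C1, C9, C5 and C2 are the reacting atoms, and they form a ring of four atoms.

How close is C1 to its two partners there? The calculation gives C1-C2 at 2.01 Å and C9-C1 at 2.04 Å at the transition state.

How much bonding do these distances carry? Here by bond order is meant the Wiberg bond order in the IAO basis, by charge the IAO charge, at B3LYP-D3(BJ)/def2-SVP on the data set's geometries. The calculation finds C1-C2 with a bond order of 0.43 at the transition state and C9-C1 with a bond order of 0.38. In the three-carbon unit it finds C5-C9 with a bond order of 1.24 and C5-C2 with a bond order of 1.21.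

How far has each bond at C1 come in its own change? On that measure C1-C2 stands at 43% of its change in bond order, and C9-C1 stands at 65% of its change in bond order. In the comparison, C9-C1 is further along than C1-C2 at the transition state.

Where does the saddle point stand between the two sides? By the calculation, the two forming and breaking bonds have made 54% of their change in bond order on average at the transition state, and the transition state is central.

How high does it lie? The calculation gives a barrier in electronic energy at B3LYP-D3/TZVP in the gas phase (above the reactant as the data set optimised it on its own) that comes to 85.6 kcal/mol.

How do the two sides compare in energy? The calculation gives a reaction energy in electronic energy at B3LYP-D3/TZVP in the gas phase (between the molecules of the two sides, each as the data set optimised it on its own) that comes to 15.9 kcal/mol.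

What does the way back cost? The calculation gives a 69.7 kcal/mol reverse barrier in electronic energy at B3LYP-D3/TZVP in the gas phase (above the product as the data set optimised it on its own).

Answer: a barrier of 85.6 kcal/mol in electronic energy at B3LYP-D3/TZVP in the gas phase (above the reactant as the data set optimised it on its own); C9-C1 further along than C1-C2 at the transition state.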